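The forecaster in this case could see the structures, the bonds that change, the level, the medium and the question put to it. It could not see any length, bond order, orbital energy or barrier from the calculation. Its reasoning therefore began with the drawing, and so does this discussion. The reaction as drawn is `[CH2:2]=[O+:4][O-:8].c1coc([CH:6]=[CH2:7])c1>>c1coc([C@@H:6]2[CH2:2][O:4][O:8][CH2:7]2)c1`. As drawn, from left to right, this step is a 1,3-dipolar cycloaddition of a carbonyl oxide to an alkene. Partner A is `[CH2:2]=[O+:4][O-:8]`, which bears C2, O4 and O8, and partner B is `[CH2:7]=[CH:6]c1ccco1`, which bears C6 and C7.

The drawing settles several matters at once. In partner A, C2 is double-bonded to O4, O4 is bonded to O8, O4 carries the formal positive charge and O8 carries the formal negative charge. In partner B, a furan ring is attached through the carbon next to its oxygen to C6, and C6 is double-bonded to the terminal methylene carbon C7. The product holds a five-membered ring with two adjacent oxygen atoms. Its ring runs C6, C2, O4, O8, C7 and back to C6, and the furan ring remains attached to C6. Two bonds form, C2-C6 and O8-C7. C2-O4 and C6-C7 each drop to a single bond.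

From these structures the forecaster pictured partner A as a zwitterion. It reasoned that C2 would be the electrophilic end and that O8 would be the nucleophilic end. The forecaster thought the furan ring could stabilize positive character on C6 through conjugation. The forecaster concluded that O8-C7 should run ahead of C2-C6. It expected the forming O8-C7 bond to be the shorter of the two and the forming C2-C6 bond to stay stretched. The forecaster judged partner A to be highly reactive and expected a strongly exothermic step. A step of that kind should have an early transition state, and it should have a low barrier above the complex of the two partners.

The calculation describes the exo transition state. How long are the two forming bonds at that saddle point? For the carbon-carbon bond, the optimised structure has a C2-C6 distance of 2.47 Å at the transition state. The forecast of 2.45 Å for C2-C6 was 0.02 Å too short, which counts as a hit. On the oxygen side, the same structure has an O8-C7 distance of 2.28 Å. The forecast of 2.05 Å for O8-C7 was 0.23 Å too short. For comparison, the calculation places a C2-C6 distance of 1.55 Å at the product end of the path, alongside an O8-C7 distance of 1.42 Å.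

Lengths alone leave open how much of each bond exists at the saddle point, and bond orders address that question. Bond orders are Wiberg bond orders in the IAO basis and charges are IAO charges, at B3LYP-D3(BJ)/def2-SVP. The two new links at the saddle point have a C2-C6 bond order of 0.21 at the transition state and an O8-C7 bond order of 0.24. The two bonds drawn double in the partners stand there with a C2-O4 bond order of 1.43 and a C6-C7 bond order of 1.63. Expressed as progress, C2-C6 has made 17% of its change in bond order, and O8-C7 has made 20% of its change in bond order. On average the two forming bonds stand at 18% of their change in bond order, and the calculation assigns a synchronicity of 0.94 at the transition state. At the transition state, O8-C7 and C2-C6 are about equally far along. Along the path O8-C7 and C2-C6 change together. The path runs in one stage. The blind forecast that the transition state would be early holds: the saddle point is early.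

What do the frontier orbitals of the two partners look like? Partner A has the HOMO of partner A at -6.7 eV at B3LYP-D3(BJ)/def2-SVP and the LUMO of partner A at -2.6 eV at B3LYP-D3(BJ)/def2-SVP. Partner B has the HOMO of partner B at -5.8 eV at B3LYP-D3(BJ)/def2-SVP and the LUMO of partner B at -1.0 eV at B3LYP-D3(BJ)/def2-SVP. The gap from the HOMO of partner A to the LUMO of partner B at B3LYP-D3(BJ)/def2-SVP, 5.7 eV, is larger than the gap from the HOMO of partner B to the LUMO of partner A at B3LYP-D3(BJ)/def2-SVP, 3.3 eV.

The remaining question concerns the energy of the step. The level is PBE0-D3(BJ)/def2-TZVP//B3LYP-D3(BJ)/def2-SVP in the gas phase and the energies are given in electronic energy with zero-point energy, unless something else is named; a barrier is counted from the complex of the two partners. For the step as a whole, the calculation gives a reaction energy of -57.3 kcal/mol in electronic energy with zero-point energy between the minima at the two ends of the path at PBE0-D3(BJ)/def2-TZVP//B3LYP-D3(BJ)/def2-SVP in the gas phase. For the saddle point itself, it arrives at a barrier of 1.7 kcal/mol in electronic energy with zero-point energy above the complex of the two partners at PBE0-D3(BJ)/def2-TZVP//B3LYP-D3(BJ)/def2-SVP in the gas phase. The blind forecast of 6.0 kcal/mol for the barrier in electronic energy with zero-point energy above the complex of the two partners at PBE0-D3(BJ)/def2-TZVP//B3LYP-D3(BJ)/def2-SVP in the gas phase was 4.3 kcal/mol too high.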